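Notes to self on this step. The forecaster saw the structures, the bonds that change, the level, the medium and what was asked. It saw no number of the calculation: no energy, no distance, no charge.

The step as drawn: `Cl[C:1]([CH:4]=[CH2:8])=[CH2:5].FC(F)[CH:9]=[O:2]>>FC(F)[C@H:9]1[CH2:8][CH:4]=[C:1](Cl)[CH2:5][O:2]1`. As drawn, from left to right, this step is a hetero-Diels-Alder reaction of a diene with a heterodienophile. Partner A is `[CH2:8]=[CH:4][C:1](=[CH2:5])Cl`, which bears C1, C4, C5 and C8, and partner B is `[O:2]=[CH:9]C(F)F`, which bears O2 and C9.

Read the drawing atom by atom. In partner A, C1 carries the chlorine and has two carbon neighbours: C5, the methylene end joined to it by a double bond, and C4, which is double-bonded to the other methylene end, C8. In partner B, C9 is the carbonyl carbon, bonded to O2 and to the difluoromethyl group. Two bonds form, C8-C9 and C5-O2, and the product ring holds six atoms: O2, C5, C1, C4, C8 and C9. In that ring C4-C1 rises to a double bond. C8-C4 drops to a single bond, C1-C5 drops to a single bond and C9-O2 drops to a single bond. The chlorine stays on C1 and the difluoromethyl group stays on C9.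

The forecaster reasoned that the chlorine on C1 would lower the electron density of partner A. The forecaster reasoned that the difluoromethyl group would make partner B a good acceptor. Electrons were thought to flow mainly from the diene into the carbonyl. The forecaster thought that the carbon-carbon contact would be the stronger and more covalent interaction. Oxygen, being electronegative, should be reluctant to give up its lone-pair character until the ring was nearly closed. The forecaster expected a short C8-C9 distance and a long C5-O2 distance at the transition state. The forecaster judged the transition state to be central on the path overall. The barrier was thought to reflect lost translational and rotational freedom and a moderately activated pair of partners. The forecaster guessed a value for that barrier in enthalpy, and it guessed a distance for each of the two forming bonds.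

Now the saddle point itself. It is the endo one, and its reacting atoms form a ring of six atoms. The optimised structure has a C8-C9 distance of 2.03 Å at the transition state. The forecast of 2.05 Å for C8-C9 is 0.02 Å longer than the calculated value and counts as a hit. The oxygen end comes out with a C5-O2 distance of 2.08 Å. The forecast of 2.55 Å for C5-O2 is 0.47 Å longer than the calculated value. For scale, the ring shows a C8-C9 distance of 1.53 Å at the product end of the path and a C5-O2 distance of 1.41 Å.

Next, how far each bond has come. By bond order is meant the Wiberg bond order in the IAO basis, by charge the IAO charge, at B3LYP-D3(BJ)/def2-SVP. The two forming bonds show a C8-C9 bond order of 0.46 at the transition state and a C5-O2 bond order of 0.33. Along the carbon chain of partner A stand a C4-C1 bond order of 1.37, a C8-C4 bond order of 1.41 and a C1-C5 bond order of 1.48. The carbonyl of partner B has a C9-O2 bond order of 1.46. C8-C9 has made 46% of its change in bond order, and C5-O2 has made 34% of its change in bond order. On average the two forming bonds stand at 40% of their change in bond order, with a synchronicity of 0.85 at the transition state. The path runs in one stage. The blind forecast that the transition state would be central holds: the saddle point is central.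

Then the frontier orbitals of the two partners. Partner A has the HOMO of partner A at -6.7 eV at B3LYP-D3(BJ)/def2-SVP and the LUMO of partner A at -1.3 eV at B3LYP-D3(BJ)/def2-SVP. Partner B has the HOMO of partner B at -7.9 eV at B3LYP-D3(BJ)/def2-SVP and the LUMO of partner B at -1.9 eV at B3LYP-D3(BJ)/def2-SVP. The gap from the HOMO of partner A to the LUMO of partner B at B3LYP-D3(BJ)/def2-SVP, 4.8 eV, is smaller than the gap from the HOMO of partner B to the LUMO of partner A at B3LYP-D3(BJ)/def2-SVP, 6.6 eV. As for the charge between them, partner A has given up 0.22 e of charge at the transition state, and partner B has taken up 0.22 e of charge at the transition state. Atom by atom, the calculation takes C9 from a charge of 0.24 e on C9 at the reactant end of the path to a charge of 0.13 e on C9 at the transition state. O2 goes from a charge of -0.34 e on O2 at the reactant end of the path to a charge of -0.43 e on O2 at the transition state. At the carbon ends of partner A, C5 goes from a charge of -0.28 e on C5 at the reactant end of the path to a charge of -0.15 e on C5 at the transition state, and C8 from a charge of -0.28 e on C8 at the reactant end of the path to a charge of -0.27 e on C8 at the transition state.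

Now the energies. Here the level is ωB97M-V/def2-TZVP//B3LYP-D3(BJ)/def2-SVP in the gas phase, energies are told in enthalpy and a barrier is measured from the separated molecules, save where something else is named. Split into its parts at the saddle point, the 24.4 kcal/mol of electronic energy to distort partner A, the 13.3 kcal/mol of electronic energy to distort partner B and the electronic interaction energy of -22.4 kcal/mol between them add up to the barrier of 15.3 kcal/mol in electronic energy above the separated molecules at B3LYP-D3(BJ)/def2-SVP in the gas phase. Across the whole step the calculation has a reaction energy that comes to -30.1 kcal/mol in enthalpy between the separate, relaxed molecules of the two sides at ωB97M-V/def2-TZVP//B3LYP-D3(BJ)/def2-SVP in the gas phase.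

Two continuum media come next. Going from the gas phase to the SMD (solvation model based on density) continuum model of toluene at B3LYP-D3(BJ)/def2-SVP, in electronic energy, moves the barrier, counted from the separated molecules, by 0.6 kcal/mol: the two values count as about the same. Going from the gas phase to the SMD (solvation model based on density) continuum model of acetonitrile at B3LYP-D3(BJ)/def2-SVP, in electronic energy, lowers the barrier, counted from the separated molecules, by 1.1 kcal/mol.

The height of the climb itself comes next. Keeping the structures of the saddle point and of the minima on both sides as B3LYP-D3(BJ)/def2-SVP gave them, the barrier in enthalpy above the separated molecules in the gas phase is 16.3 kcal/mol at B3LYP-D3(BJ)/def2-SVP, 20.3 kcal/mol at B3LYP-D3(BJ)/def2-TZVP, 20.4 kcal/mol at M06-2X/6-311+G(d,p), 23.2 kcal/mol at ωB97X-D/def2-TZVP and 22.2 kcal/mol at ωB97M-V/def2-TZVP. The blind forecast of 22.0 kcal/mol for the barrier in enthalpy above the separated molecules at ωB97M-V/def2-TZVP//B3LYP-D3(BJ)/def2-SVP in the gas phase lies 0.2 kcal/mol under the calculated value and counts as a hit.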